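`Br[C:5]#[N+:1][O-:4].O=C1C=CC(=O)N1C[CH:6]=[CH2:7]`

Notes to self on this cycloaddition. Bonds to be made: C5-C6 forms and O4-C7 forms. None is marked as breaking. The drawn structures also show that the C5-N1 triple bond ends as a double bond and that C6-C7 drops to a single bond.

Structures. The three-atom partner is `Br[C:5]#[N+:1][O-:4]`: bromine on C5, then N1 with a formal plus charge, then O4 with a formal minus charge. The other partner is `O=C1C=CC(=O)N1C[CH:6]=[CH2:7]`. It holds two carbon-carbon double bonds, one inside the imide ring and one in the allyl arm on the imide nitrogen. The reacting one is the allyl one: C6 is the inner carbon, bonded to the methylene group that leads to nitrogen, and C7 is the terminal methylene end. The product is `O=C1C=CC(=O)N1C[C@H:6]1[C:5](Br)=[N:1][O:4][CH2:7]1`. Its new ring has five members, running C5, N1, O4, C7, C6. Bromine stays on C5, and C6 becomes a stereocentre that carries the arm to the imide. At the transition state the reacting atoms form a ring of five atoms.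

Questions for the walk along the path. Is there an intermediate between the two ends? Where on the path does the transition state lie? How high is the barrier? Where does each of the two new bonds reach its midpoint of change?

Conventions, so I do not mix things up later: energies are given in electronic energy at B3LYP-D3(BJ)/def2-SVP in the gas phase, unless something else is named, and a barrier is counted from the complex of the two partners. Also, by bond order is meant the Wiberg bond order in the IAO basis.

Start at the reactant end and look at the two gaps that must close, carbon to carbon and oxygen to carbon: at 1% of the stretch of the path in which the bonds change the electronic energy at B3LYP-D3(BJ)/def2-SVP in the gas phase is 8.1 kcal/mol above the complex of the two partners, with C5-C6 at 2.64 Å (bond order 0.05), O4-C7 at 2.61 Å (0.05).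

On the question of an intermediate, the path runs in one stage. As for the top of the profile, the transition state lies at 32% of the stretch of the path in which the bonds change. In addition, judged by how far the bond changes have come, the transition state is early.

The height of that top is a barrier in electronic energy above the complex of the two partners at B3LYP-D3(BJ)/def2-SVP in the gas phase that comes to 13.1 kcal/mol. A single-point energy on the same geometries leaves a barrier in electronic energy above the complex of the two partners at ωB97M-V/def2-TZVP//B3LYP-D3(BJ)/def2-SVP in the gas phase that comes to 16.4 kcal/mol.

Now the midpoints of the new bonds. For the carbon-carbon bond, C5-C6 is half changed at 48% of the stretch of the path in which the bonds change. For the oxygen-carbon bond, O4-C7 is half changed at 55% of that stretch.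

What remains is the product end. The things to check there are the same two distances and their bond orders, now inside a closed ring, and where the energy stands relative to the starting complex: at 98% of the stretch of the path in which the bonds change the electronic energy at B3LYP-D3(BJ)/def2-SVP in the gas phase is 31.6 kcal/mol below the complex of the two partners, with C5-C6 at 1.58 Å (bond order 0.95), O4-C7 at 1.64 Å (0.85).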